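`O=[C:5]1[O:1][CH2:9][CH:2]=[CH:3][C@H:7]1C1CCC1>>O=[C:5]=[O:1].C1CC(/[CH:7]=[CH:3]/[CH:2]=[CH2:9])C1`

`O=[C:5]1[O:1][CH2:9][CH:2]=[CH:3][C@@H:7]1Cc1ccccc1>>O=[C:5]=[O:1].c1ccc(C/[CH:7]=[CH:3]/[CH:2]=[CH2:9])cc1`

Taken from left to right as drawn, each of the two reactions is a retro-hetero-Diels-Alder loss of carbon dioxide from a 3,6-dihydro-2-pyranone to a diene.

The cyclobutyl member and the benzyl member share one scheme: a single six-membered cyclic ester on the left-hand side, and two molecules, carbon dioxide and a diene, on the right-hand side. The ring atoms are, in order, O1, C5, C7, C3, C2 and C9; C5 carries the carbonyl oxygen, and C3 and C2 are joined by the ring's double bond. In both members two ring bonds break, C7-C5 and C9-O1, and the ring is gone on the right-hand side. C7-C3 rises to a double bond, C2-C9 rises to a double bond, O1-C5 rises to a double bond, and C3-C2 drops to a single bond. C5 and O1, with the carbonyl oxygen, make up the carbon dioxide; C7, C3, C2 and C9 make up the chain of the diene. The one changed group stands on C7, an atom whose bonds change, on both sides of each reaction. The cyclobutyl member has a cyclobutyl ring there, joined through one of its ring carbons. The benzyl member has a benzyl group there, joined through its methylene carbon, which places the phenyl ring one atom away from C7.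

The reaction energies compared are electronic ones, for the gas phase; for both members the reaction energy is taken between the separate, relaxed molecules of the two sides, right-hand side less left-hand side; reaction energies are ranked with their signs, the more negative being the lower, and not ranked at 1.0 kcal/mol or less apart; at neither level is a structure relaxed again: reactants and products stand as optimised at B3LYP-D3(BJ)/def2-SVP.

For the reaction energy at B3LYP-D3(BJ)/def2-SVP the calculation returns -0.5 kcal/mol for the cyclobutyl member and 0.2 kcal/mol for the benzyl member: a difference of 0.7 kcal/mol, too close to call.

The cyclobutyl member's reaction energy at B3LYP-D3(BJ)/def2-TZVP amounts to -7.7 kcal/mol, the benzyl member's to -6.4 kcal/mol, so that the cyclobutyl member lies 1.3 kcal/mol lower.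

The difference, the benzyl member's reaction energy less the cyclobutyl member's, is what a formal exchange would cost or give: the benzyl member's reaction forwards together with the cyclobutyl member's backwards.

The cyclobutyl member's reaction energy shifts by -7.2 kcal/mol between B3LYP-D3(BJ)/def2-SVP and B3LYP-D3(BJ)/def2-TZVP; the benzyl member's shifts by -6.6 kcal/mol; the difference was +0.7 kcal/mol and becomes +1.3 kcal/mol: a change of 0.6 kcal/mol.

The count for this class covers 387 pairs built from 306 reactions: a reaction energy shifts by 6.6 kcal/mol in the median, a difference by 0.3 kcal/mol (sizes only); eight in ten differences change by 0.8 kcal/mol at most; a lower member can be named at B3LYP-D3(BJ)/def2-SVP in 285 pairs: at B3LYP-D3(BJ)/def2-TZVP the same member is lower in 259, the other in none, and the call is too close in 26; the pairs counted for the class include this pair.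

In the case of one more pair from this class, the difference at B3LYP-D3(BJ)/def2-SVP is kept as the estimate at B3LYP-D3(BJ)/def2-TZVP, with 0.8 kcal/mol either way covering eight cases out of ten; the lower member stays the lower in 259 of 285 pairs that can be ranked; for a single reaction energy the median shift is 6.6 kcal/mol: at least twice a difference's 0.3 kcal/mol; what is measured is the change of level, not the error of either level.

For this pair the rule is off by 0.6 kcal/mol, a miss within the 0.8 kcal/mol that covers eight pairs in ten; no ranking can be given at B3LYP-D3(BJ)/def2-SVP; at B3LYP-D3(BJ)/def2-TZVP the cyclobutyl member is the lower.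

How often such an estimate holds was counted on some computed cases of the class; for further cases it may hold less often.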